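`FC(F)(F)/[CH:4]=[CH:7]/[CH:3]=[CH2:9].N#C/[CH:2]=[CH:1]/Cl`

The group on C4 is the one position that varies in this series of ring closures, and nine groups are tried there: trifluoromethyl, 2-furyl, methyl, methoxymethyl, chloro, fluoro, methoxy, bromo and acetoxy. The partner stays the same throughout, `N#C/[CH:2]=[CH:1]/Cl`, with the cyano group on C2 and the chlorine on C1. The trifluoromethyl member serves as the drawn example: `FC(F)(F)/[CH:4]=[CH:7]/[CH:3]=[CH2:9].N#C/[CH:2]=[CH:1]/Cl>>N#C[C@H:2]1[C@H:4](C(F)(F)F)[CH:7]=[CH:3][CH2:9][C@@H:1]1Cl`. In every member two bonds form, C9-C1 and C4-C2, and the reacting atoms make a ring of six atoms at the transition state. C3-C7 rises to a double bond; C9-C3 drops to a single bond, C7-C4 drops to a single bond and C1-C2 drops to a single bond.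

What differs sits directly on a reacting atom. C4 is one end of the chain C4, C7, C3, C9 and takes up the new bond to C2, whereas C9 at the other end is a methylene carrying hydrogens alone. The members fall into three sets by the atom joined to C4. Carbon stands there in trifluoromethyl, 2-furyl, methyl and methoxymethyl, as in `C=C/C=C/c1ccco1`; a halogen in chloro, fluoro and bromo, as in `C=C/C=C/Cl`; oxygen in methoxy and acetoxy, as in `C=C/C=C/OC`.

How high is the barrier for each group? Barriers are counted from the separated molecules; unless something else is named they are given in electronic energy, in the gas phase, at ωB97M-V/def2-TZVP//B3LYP-D3(BJ)/def2-SVP. The members are compared by their exo transition states, and the endo ones are left out. Among the carbon-joined groups, the barrier in electronic energy above the separated molecules at ωB97M-V/def2-TZVP//B3LYP-D3(BJ)/def2-SVP in the gas phase for the trifluoromethyl member, 21.3 kcal/mol, is higher than that for the 2-furyl member, 18.1 kcal/mol. The other two in that set give a second pair: the barrier in electronic energy above the separated molecules at ωB97M-V/def2-TZVP//B3LYP-D3(BJ)/def2-SVP in the gas phase for the methyl member, 18.7 kcal/mol, is higher than that for the methoxymethyl member, 17.4 kcal/mol. Two of the halogens stand side by side, and the barrier in electronic energy above the separated molecules at ωB97M-V/def2-TZVP//B3LYP-D3(BJ)/def2-SVP in the gas phase for the chloro member, 20.1 kcal/mol, and that for the fluoro member, 19.8 kcal/mol, are about the same. With a halogen set beside an oxygen at C4, the barrier in electronic energy above the separated molecules at ωB97M-V/def2-TZVP//B3LYP-D3(BJ)/def2-SVP in the gas phase for the bromo member, 20.1 kcal/mol, and that for the acetoxy member, 20.0 kcal/mol, are about the same. The remaining oxygen-joined group, methoxy, comes out with a 17.7 kcal/mol barrier in electronic energy above the separated molecules at ωB97M-V/def2-TZVP//B3LYP-D3(BJ)/def2-SVP in the gas phase for the methoxy member. The series as a whole covers a range of 3.9 kcal/mol between the lowest and the highest value of the barrier in electronic energy above the separated molecules at ωB97M-V/def2-TZVP//B3LYP-D3(BJ)/def2-SVP in the gas phase in the series.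

Which distance at the transition state can be set beside these barriers? The new bond at the end that bears the group, C4-C2, is the one to measure. The optimised structures of three carbon-joined members have C4-C2 measuring 2.38 Å at the transition state of the trifluoromethyl member, C4-C2 measuring 2.45 Å at the transition state of the methyl member and C4-C2 measuring 2.40 Å at the transition state of the methoxymethyl member. The three halogen members show C4-C2 measuring 2.42 Å at the transition state of the chloro member, C4-C2 measuring 2.42 Å at the transition state of the fluoro member and C4-C2 measuring 2.42 Å at the transition state of the bromo member. The remaining three, 2-furyl and the two oxygen-joined groups, show C4-C2 measuring 2.61 Å at the transition state of the 2-furyl member, C4-C2 measuring 2.63 Å at the transition state of the methoxy member and C4-C2 measuring 2.47 Å at the transition state of the acetoxy member. Does the C4-C2 distance go along with the barrier?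

Among the nine members, in fifteen of the seventeen pairs that differ in both, the lower barrier in electronic energy above the separated molecules at ωB97M-V/def2-TZVP//B3LYP-D3(BJ)/def2-SVP in the gas phase goes with the longer C4-C2 distance at the transition state, in the other two with the shorter; in eight further pairs the barrier differs though that distance does not.

The two new bonds come next. The charges are IAO charges and the bond orders are of Wiberg's kind, in the IAO basis, at B3LYP-D3(BJ)/def2-SVP. The transition state is early in all nine members. Three members carry a fact of their own on the two new bonds. The methoxy group is one of them: C9-C1 has covered 47% of the way to its product bond order at the transition state of the methoxy member, and C4-C2 has covered 20% of the way to its product bond order. At the transition state of the methoxy member, C4-C2 is less advanced than C9-C1. The 2-furyl group is another: C9-C1 has covered 48% of the way to its product bond order at the transition state of the 2-furyl member, and C4-C2 has covered 20% of the way to its product bond order. At the transition state of the 2-furyl member, C4-C2 is less advanced than C9-C1. The acetoxy group is the third: C9-C1 has covered 43% of the way to its product bond order at the transition state of the acetoxy member, and C4-C2 has covered 25% of the way to its product bond order. C9-C1 is further along than C4-C2 at the transition state of the acetoxy member.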